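Which groups sit on the reacting atoms? The reaction as drawn is `COC(=O)[C@@H]1[C@@H](OC)[C@:8]2(C)[N:7]=[CH:2][C@H:5]1[N:3]=[N:4]2>>COC(=O)[C@@H]1[C@@H](OC)[C:8](C)=[N:7][CH:2]=[CH:5]1.[N:3]#[N:4]`. C8 carries a methyl group and is bonded to N7 and N4. C5 carries a hydrogen and is bonded to N3 and C2. The ring carbon next to C8 carries the methoxy group, and the ring carbon next to C5 carries the ester group.

What has to change? C8-N4 and N3-C5 break, and N3 and N4 leave as dinitrogen. C8-N7 rises to a double bond, C5-C2 rises to a double bond, and C2-N7 drops to a single bond. As drawn, from left to right, this step is a retro-Diels-Alder loss of dinitrogen from the bicyclic adduct of an azine and an alkene.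

What could be guessed from this alone? The forecaster reasoned that the leaving fragment was essentially preformed and that the transition state should be early. The forecaster expected an easy step. The forecaster judged that the triple bond of dinitrogen and the gain of conjugation should far outweigh the two sigma bonds lost.

Two things now have to be known: how high the barrier is, and where the step ends. A figure means little until its convention is fixed. Barriers are counted from the reactant at its lowest located minimum; unless something else is named they are given in electronic energy, in the gas phase, at ωB97M-V/def2-TZVP//B3LYP-D3(BJ)/def2-SVP. The calculation finds a barrier in electronic energy above the reactant at its lowest located minimum at ωB97M-V/def2-TZVP//B3LYP-D3(BJ)/def2-SVP in the gas phase that comes to 9.8 kcal/mol. The blind forecast of 16.0 kcal/mol for the barrier in electronic energy above the reactant at its lowest located minimum at ωB97M-V/def2-TZVP//B3LYP-D3(BJ)/def2-SVP in the gas phase lies 6.2 kcal/mol over the calculated value.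

Is that figure safe as it stands? Bare electronic energy is one kind of energy among several. Zero-point energy comes in next, with a barrier in electronic energy with zero-point energy above the reactant at its lowest located minimum at ωB97M-V/def2-TZVP//B3LYP-D3(BJ)/def2-SVP in the gas phase that comes to 7.9 kcal/mol. Enthalpy brings a barrier in enthalpy above the reactant at its lowest located minimum at ωB97M-V/def2-TZVP//B3LYP-D3(BJ)/def2-SVP in the gas phase that comes to 8.2 kcal/mol. Moving to free energy, the step has a barrier in free energy (harmonic, 1 atm) above the reactant at its lowest located minimum at ωB97M-V/def2-TZVP//B3LYP-D3(BJ)/def2-SVP in the gas phase that comes to 7.6 kcal/mol. Do the low modes matter? Their treatment gives a barrier in free energy (low modes after Grimme, 1 atm) above the reactant at its lowest located minimum at ωB97M-V/def2-TZVP//B3LYP-D3(BJ)/def2-SVP in the gas phase that comes to 7.6 kcal/mol.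

The standard state names the reference concentration at which each dissolved species is counted. With the harmonic treatment, that choice gives a barrier in free energy (harmonic, 1 M) above the reactant at its lowest located minimum at ωB97M-V/def2-TZVP//B3LYP-D3(BJ)/def2-SVP in the gas phase that comes to 7.6 kcal/mol. With the low modes treated as well, the step has a barrier in free energy (low modes after Grimme, 1 M) above the reactant at its lowest located minimum at ωB97M-V/def2-TZVP//B3LYP-D3(BJ)/def2-SVP in the gas phase that comes to 7.6 kcal/mol.

How much rests on the functional? The barrier in electronic energy above the reactant at its lowest located minimum in the gas phase, always with the saddle point and the minima on both sides as optimised at B3LYP-D3(BJ)/def2-SVP, comes to 6.6 kcal/mol at B3LYP-D3(BJ)/def2-SVP, 8.5 kcal/mol at PBE0-D3(BJ)/def2-TZVP, 9.6 kcal/mol at ωB97X-D/def2-TZVP and 9.8 kcal/mol at ωB97M-V/def2-TZVP. Going from B3LYP-D3(BJ)/def2-SVP to PBE0-D3(BJ)/def2-TZVP//B3LYP-D3(BJ)/def2-SVP, in electronic energy in the gas phase, raises the barrier, counted from the reactant at its lowest located minimum, by 1.9 kcal/mol, and going from B3LYP-D3(BJ)/def2-SVP to ωB97X-D/def2-TZVP//B3LYP-D3(BJ)/def2-SVP, in electronic energy in the gas phase, raises the barrier, counted from the reactant at its lowest located minimum, by 3.0 kcal/mol.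

What of a surrounding medium? Going from the gas phase to a conductor-like polarizable continuum model of toluene at B3LYP-D3(BJ)/def2-SVP, in electronic energy, raises the barrier, counted from the reactant at its lowest located minimum, by 1.1 kcal/mol, and going from the gas phase to the SMD (solvation model based on density) continuum model of toluene at B3LYP-D3(BJ)/def2-SVP, in electronic energy, moves the barrier, counted from the reactant at its lowest located minimum, by 0.9 kcal/mol, which counts as about the same. Going from the gas phase to a conductor-like polarizable continuum model of acetonitrile at B3LYP-D3(BJ)/def2-SVP, in electronic energy, raises the barrier, counted from the reactant at its lowest located minimum, by 1.9 kcal/mol, and going from the gas phase to the SMD (solvation model based on density) continuum model of acetonitrile at B3LYP-D3(BJ)/def2-SVP, in electronic energy, raises the barrier, counted from the reactant at its lowest located minimum, by 2.3 kcal/mol.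

Where does the step lead? The path shows a reaction energy in electronic energy between the minima at the two ends of the path at B3LYP-D3(BJ)/def2-SVP in the gas phase that comes to -33.9 kcal/mol. It also has a reaction energy in electronic energy between the minima at the two ends of the path at ωB97M-V/def2-TZVP//B3LYP-D3(BJ)/def2-SVP in the gas phase that comes to -35.9 kcal/mol. The step carries a reaction energy in electronic energy between the separate, relaxed molecules of the two sides at ωB97M-V/def2-TZVP//B3LYP-D3(BJ)/def2-SVP in the gas phase that comes to -33.7 kcal/mol. The blind forecast of -50.0 kcal/mol for the reaction energy in electronic energy between the separate, relaxed molecules of the two sides at ωB97M-V/def2-TZVP//B3LYP-D3(BJ)/def2-SVP in the gas phase lies 16.3 kcal/mol under the calculated value.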